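You ask how high the barrier of this step is, when one saddle point can be quoted as several different numbers. Start with what sits on the reacting atoms in the drawing: `[CH:8]#[N+:4][NH-:3].CCC/[CH:1]=[CH:9]/C>>CCC[C@H:1]1[NH:3][N:4]=[CH:8][C@@H:9]1C`. In the first molecule, C8 and N3 each carry one hydrogen, and N4 between them bears the positive formal charge, with the negative one on N3. On the alkene, C1 bears a propyl group and C9 a methyl group, and each of these carbons keeps one hydrogen. Two new bonds must form, C8-C9 and N3-C1. The product is a ring of five atoms that holds both nitrogens.

As drawn, from left to right, this step is a 1,3-dipolar cycloaddition of a nitrile imine to an alkene.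

Before any calculation, what could the structures tell us? The forecaster reasoned that such a dipole would be among the more reactive ones because it would bend easily out of linearity and have a small frontier-orbital gap with ordinary alkenes. It reasoned that the alkyl groups would bring no strong activation and would make the double bond a bit less reactive than an unsubstituted one. The forecaster expected a barrier somewhat above that of a terminal alkene. For the reaction energy, the forecaster reasoned that two pi bonds would be traded for two sigma bonds and that the dipole would lose its zwitterionic character. It expected a strongly downhill step, tempered somewhat by the alkyl groups and by the ring itself.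

Now we fix the convention: unless something else is named, barriers are counted from the separated molecules and given in electronic energy, in the gas phase, at ωB97M-V/def2-TZVP//B3LYP-D3(BJ)/def2-SVP. The saddle point then stands at a barrier of 9.7 kcal/mol above the separated molecules, in electronic energy at ωB97M-V/def2-TZVP//B3LYP-D3(BJ)/def2-SVP in the gas phase. On the height of the climb, the blind forecast of 14.0 kcal/mol for the barrier in electronic energy above the separated molecules at ωB97M-V/def2-TZVP//B3LYP-D3(BJ)/def2-SVP in the gas phase was 4.3 kcal/mol too high.

Now go through the kinds of energy for that same saddle point. Zero-point energy brings a barrier of 10.9 kcal/mol above the separated molecules, in electronic energy with zero-point energy at ωB97M-V/def2-TZVP//B3LYP-D3(BJ)/def2-SVP in the gas phase. The next kind gives a barrier of 10.3 kcal/mol above the separated molecules, in enthalpy at ωB97M-V/def2-TZVP//B3LYP-D3(BJ)/def2-SVP in the gas phase. The free energy comes to a barrier of 22.2 kcal/mol above the separated molecules, in free energy (harmonic, 1 atm) at ωB97M-V/def2-TZVP//B3LYP-D3(BJ)/def2-SVP in the gas phase.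

The treatment of low modes after Grimme gives each vibration an entropy between that of a harmonic oscillator and that of a free rotor, closer to the rotor the softer the vibration, while zero-point energy and enthalpy stay harmonic. That treatment gives a barrier of 22.6 kcal/mol above the separated molecules, in free energy (low modes after Grimme, 1 atm) at ωB97M-V/def2-TZVP//B3LYP-D3(BJ)/def2-SVP in the gas phase. A change of standard state brings a barrier of 20.3 kcal/mol above the separated molecules, in free energy (harmonic, 1 M) at ωB97M-V/def2-TZVP//B3LYP-D3(BJ)/def2-SVP in the gas phase. With the low modes treated as just described, the same change brings a barrier of 20.8 kcal/mol above the separated molecules, in free energy (low modes after Grimme, 1 M) at ωB97M-V/def2-TZVP//B3LYP-D3(BJ)/def2-SVP in the gas phase.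

So far the zero was the separated molecules. The two partners can also form a complex, and the count can start there. The saddle point then stands at a barrier of 13.9 kcal/mol above the complex of the two partners, in electronic energy at ωB97M-V/def2-TZVP//B3LYP-D3(BJ)/def2-SVP in the gas phase. Its free-energy counterpart is a barrier of 16.6 kcal/mol above the complex of the two partners, in free energy (harmonic, 1 atm) at ωB97M-V/def2-TZVP//B3LYP-D3(BJ)/def2-SVP in the gas phase.

Where does the step lead? The step has a -68.1 kcal/mol reaction energy between the separate, relaxed molecules of the two sides, in electronic energy at ωB97M-V/def2-TZVP//B3LYP-D3(BJ)/def2-SVP in the gas phase. The blind forecast of -47.0 kcal/mol for the reaction energy in electronic energy between the separate, relaxed molecules of the two sides at ωB97M-V/def2-TZVP//B3LYP-D3(BJ)/def2-SVP in the gas phase was 21.1 kcal/mol too high. The path has a -63.2 kcal/mol reaction energy between the minima at the two ends of the path, in electronic energy at ωB97M-V/def2-TZVP//B3LYP-D3(BJ)/def2-SVP in the gas phase. The geometry method gives a -56.3 kcal/mol reaction energy between the minima at the two ends of the path, in electronic energy at B3LYP-D3(BJ)/def2-SVP in the gas phase.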